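At the reactant end of the path stands the adduct on the left of `C[N+:4]([B-:2](F)(F)[CH2:5][C:1](c1ccccc1Cl)=[CH2:9])=[CH2:7]>>C[N:4]([B:2](F)F)[CH2:7][CH2:9][C:1](c1ccccc1Cl)=[CH2:5]`. The step drawn here, read from left to right, is a transfer of the allyl group from boron to the imine carbon within the adduct of an allylborane with an imine, over a ring of six, giving an aminoborane. In this adduct B2 carries two fluorine atoms and a formal negative charge, and it is bonded to N4 and to the methylene carbon C5. N4 carries a methyl group and a formal positive charge, and a double bond joins it to the methylene carbon C7. C5 is bonded to C1, which bears a benzene ring, with a chlorine atom next to the point of attachment, and a double bond to the terminal methylene carbon C9. The sequence B2, C5, C1, C9, C7, N4 leads back to B2 once C9 and C7 are joined, so the reacting atoms form a ring of six. C9-C7 forms and C5-B2 breaks. C1-C5 rises to a double bond, while C9-C1 and N4-C7 each drop to a single bond. On the right of the reaction, N4 and B2 carry no formal charge, N4 stands bonded to B2, the methyl group and C7, and C5 is a terminal methylene carbon on C1.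

Unless something else is named, an energy here is an electronic energy at B3LYP-D3(BJ)/def2-SVP in the gas phase and a barrier is counted from the minimum at the reactant end of the path. By bond order is meant the Wiberg bond order in the IAO basis, by charge the IAO charge. The atoms to watch are C9 and C7, and the bond C5-B2: at 26% of the stretch of the path in which the bonds change, the electronic energy at B3LYP-D3(BJ)/def2-SVP in the gas phase is 7.7 kcal/mol above the minimum at the reactant end of the path, with C9-C7 at 2.42 Å (bond order 0.17), C5-B2 at 1.71 Å (0.77). Where does the transition state lie? The transition state is reached at 45% of the stretch of the path in which the bonds change. How high is that saddle point? The climb comes out as a barrier of 10.6 kcal/mol above the minimum at the reactant end of the path, in electronic energy at B3LYP-D3(BJ)/def2-SVP in the gas phase. Beside it stands a barrier of 15.3 kcal/mol above the minimum at the reactant end of the path, in electronic energy at ωB97M-V/def2-TZVP//B3LYP-D3(BJ)/def2-SVP in the gas phase. How far have the changing bonds come at that point? Early or late is judged here by the bond orders: on average the two forming and breaking bonds have come 39% of their way at the transition state (early under 40%, late over 60%), which makes it early; the place on the way, in per cent of the stretch, is a second measure. At the saddle point the six atoms of the ring lie roughly as in the boat form of cyclohexane, not as in its chair form. The path runs in one stage.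

Return to C9-C7 and C5-B2 on the other side of the saddle point: at 98% of the stretch of the path in which the bonds change, the electronic energy at B3LYP-D3(BJ)/def2-SVP in the gas phase is 16.4 kcal/mol below the minimum at the reactant end of the path, with C9-C7 at 1.59 Å (bond order 0.95), C5-B2 at 2.54 Å (0.06). At 98% of that stretch the path is not yet at its end: the energy there lies 12.8 kcal/mol above the minimum at the product end of the path. Over the whole path the calculation gives a -29.2 kcal/mol reaction energy between the minima at the two ends of the path, in electronic energy at B3LYP-D3(BJ)/def2-SVP in the gas phase.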